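`C[CH2:4][OH:5].Clc1ccc([N:3]=[CH2:9])cc1`

A methyl group sits on C4, which also bears the oxygen O5, and O5 carries H5. C9 is a methylene end, doubly bonded to N3, and N3 bears a benzene ring with a chlorine at the ring position opposite it. The reaction as drawn is `C[CH2:4][OH:5].Clc1ccc([N:3]=[CH2:9])cc1>>C[CH:4]=[O:5].Clc1ccc([NH:3][CH3:9])cc1`.

As drawn, from left to right, this step is an uncatalysed transfer of two hydrogens from an alcohol to an imine.

What is each molecule? On the left, `C[CH2:4][OH:5]` is ethanol and `[CH2:9]=[N:3]c1ccc(Cl)cc1` is an imine. On the right, `C[CH:4]=[O:5]` is acetaldehyde and `[CH3:9][NH:3]c1ccc(Cl)cc1` is an amine whose nitrogen N3 carries the ring, a methyl group and the former H5. None of the four bears a formal charge.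

Which bonds are new, and which are gone? H4-C9 and H5-N3 form, while H4-C4 and O5-H5 break. H4 passes from C4 to C9, and H5 passes from O5 to N3. The two hydrogens start on neighbouring atoms of the alcohol and end on neighbouring atoms of the amine.

What becomes of the bonds between those neighbours? C4-O5 rises to a double bond. C9-N3 drops to a single bond. C9 carries two hydrogens in the imine, and H4 is its third, which makes C9 the methyl group of the amine.

Reaction energies are differences between the separate, relaxed molecules of the two sides; one set of geometries, optimised at B3LYP-D3(BJ)/def2-SVP, serves both levels; all energies are electronic energies in the gas phase. The reaction energy of this step is -14.7 kcal/mol at B3LYP-D3(BJ)/def2-SVP, -12.3 kcal/mol at B3LYP-D3(BJ)/def2-TZVP: the reaction energy shifts by +2.4 kcal/mol. Among the 168 steps counted for this class, the shift has its median at +2.1 kcal/mol; +1.2 kcal/mol to +3.2 kcal/mol holds eight of ten; among those counted, this step lies inside that span. On a further step of the class, add 2.1 kcal/mol to its reaction energy at B3LYP-D3(BJ)/def2-SVP to estimate the one at B3LYP-D3(BJ)/def2-TZVP, with a margin of 1.1 kcal/mol, that span's farthest reach from its median; it is the shift's spread that the margin measures: how near either level comes to the true value is another matter. Applied to this step, the rule turns -14.7 kcal/mol into -12.6 kcal/mol (plus 2.1 kcal/mol); at B3LYP-D3(BJ)/def2-TZVP the calculation gives -12.3 kcal/mol, a gap of 0.3 kcal/mol, inside the margin.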